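Question: in `C[C:5]1(C)[C:3](=O)[O:9][C@H:7]1c1ncco1>>C[C:5](C)=[C:3]=O.c1coc([CH:7]=[O:9])n1`, which of the bonds among C5, C3, O9 and C7 have to break, which of them change their order, and what barrier does the step have?

The step drawn here, read from left to right, is a [2+2] cycloreversion of a beta-lactone to a ketene and a carbonyl compound.

Answer: C5-C7 breaks and O9-C3 breaks, while C5-C3 rises to a double bond and C7-O9 rises to a double bond. No link arises between atoms that are unbonded in the reactant. All four bonds belong to one ring, and the single reactant molecule comes apart into two molecules.

The reactant `C[C:5]1(C)[C:3](=O)[O:9][C@H:7]1c1ncco1` holds a ring of four atoms: C3 is bonded to C5 and to O9, O9 is bonded to C7, and C7 is bonded to C5. C3 is the carbonyl carbon of the lactone, with its carbonyl oxygen outside the ring and the ring oxygen O9 as the ester oxygen. C5 is a quaternary carbon that bears two methyl groups beside its two ring bonds. C7 bears one hydrogen and an oxazole ring beside its two ring bonds, and it is the stereocentre of the molecule. The oxazole is a five-membered ring with one nitrogen and one oxygen, attached to C7 through the carbon that lies between those two heteroatoms. None of its bonds is among those that change, and the two methyl groups keep their bonds as well.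

In the ketene `C[C:5](C)=[C:3]=O`, C3 now bears two double bonds, one to C5 and one to its carbonyl oxygen, and C5 keeps the two methyl groups. In the aldehyde `[O:9]=[CH:7]c1ncco1`, O9 is the new carbonyl oxygen on C7, which keeps its hydrogen and the oxazole ring and is no longer a stereocentre.

Both barriers count from the reactant at its lowest located minimum, at B3LYP-D3(BJ)/def2-SVP, with geometries and harmonic frequencies of that level, as an ideal gas at 298.15 K and 1 atm; in this class one molecule passes through the saddle point.

A Gibbs free energy of activation adds to the electronic barrier the changes in zero-point energy, thermal enthalpy and, times minus the temperature, entropy.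

This reaction's barrier: 55.0 kcal/mol in electronic energy, 50.9 kcal/mol in free energy; the correction is -4.1 kcal/mol.

One molecule keeps its translation and nearly all its rotation: the entropy term alone comes to -1.2 kcal/mol.

Four in five of 166 counted reactions of the class show a correction from -4.2 kcal/mol to -2.7 kcal/mol, median -3.4 kcal/mol; here it lies inside that range.

A margin of 0.8 kcal/mol around the electronic barrier less 3.4 kcal/mol took in at least four in five of these reactions: keep it for a further reaction.

What the median correction gives here, 51.6 kcal/mol, misses the computed 50.9 kcal/mol by 0.7 kcal/mol: inside the margin. B3LYP-D3(BJ)/def2-SVP puts this step's electronic barrier too low: on the same geometries ωB97M-V/def2-TZVP gives 63.5 kcal/mol.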